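`C=[C:3](/[CH:6]=[CH:7]\O)[C:9](C)(O)[OH:8]`

I start with the ring of reacting atoms at the saddle point. I count them off: H8, O8, C9, C3, C6, C7. That is a ring of six atoms, and every bond that changes lies on it.

The reactant is `C=[C:3](/[CH:6]=[CH:7]\O)[C:9](C)(O)[OH:8]`. C9 carries a methyl group and two hydroxyl groups, and it is bonded to C3. C3 is bonded to C6, and C6 is drawn with a double bond to C7. H8 sits on O8.

Now I walk round the ring. O8-H8 breaks. C7-H8 forms. C9-C3 breaks, so the molecule falls into two parts. C9-O8 rises to a double bond, and this part is `C[C:9](O)=[O:8]`. C3-C6 rises to a double bond. C7-C6 drops to a single bond. C3 keeps its double bond to the methylene end, so it now holds two double bonds, and the other part is `C=[C:3]=[CH:6][CH2:7]O`.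

Two bonds break and one bond forms. That is the step as the structures draw it.

The saddle point and the minima on both sides were optimised at B3LYP-D3(BJ)/def2-SVP. The other levels are single points on those geometries.

What is open? How high is the barrier at the geometry's own level? What do the other two levels give for it? What is the reaction energy at each of them? By how much does each of them shift the barrier?

I fix the convention before any energy: barriers are counted from the minimum at the reactant end of the path; unless something else is named they are given in electronic energy, in the gas phase, at B3LYP-D3(BJ)/def2-SVP.

Barriers come next. In the calculation, the barrier in electronic energy above the minimum at the reactant end of the path in the gas phase, always with the saddle point and the minima on both sides as optimised at B3LYP-D3(BJ)/def2-SVP, comes to 54.5 kcal/mol at B3LYP-D3(BJ)/def2-SVP, 55.0 kcal/mol at B3LYP/def2-SVP and 61.3 kcal/mol at ωB97M-V/def2-TZVP.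

Now the reaction energies, in the same order of levels. The optimised minima give a reaction energy of 4.4 kcal/mol in electronic energy between the minima at the two ends of the path at B3LYP-D3(BJ)/def2-SVP in the gas phase. The next level has a reaction energy of 2.2 kcal/mol in electronic energy between the minima at the two ends of the path at B3LYP/def2-SVP//B3LYP-D3(BJ)/def2-SVP in the gas phase. The third has a reaction energy of 7.8 kcal/mol in electronic energy between the minima at the two ends of the path at ωB97M-V/def2-TZVP//B3LYP-D3(BJ)/def2-SVP in the gas phase.

Then the shifts of the barrier. Set against B3LYP-D3(BJ)/def2-SVP, B3LYP/def2-SVP//B3LYP-D3(BJ)/def2-SVP moves the barrier, counted from the minimum at the reactant end of the path, by 0.5 kcal/mol, which counts as about the same, both in electronic energy in the gas phase. Set against B3LYP-D3(BJ)/def2-SVP, ωB97M-V/def2-TZVP//B3LYP-D3(BJ)/def2-SVP raises the barrier, counted from the minimum at the reactant end of the path, by 6.8 kcal/mol, both in electronic energy in the gas phase.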